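Start with what sits around the reacting carbons in `CO/[C:3]([CH:9]=[CH2:7])=[CH:4]\CCC/[CH:2]=[CH:1]/C(F)(F)F>>CO[C:3]1=[CH:9][CH2:7][C@H:1](C(F)(F)F)[C@H:2]2CCC[C@@H:4]12`. C3 carries a methoxy group, C1 carries a trifluoromethyl group, and a chain of three methylene groups links C4 to C2. C7 is a bare methylene end, joined to C9. C7-C1 and C4-C2 are the new bonds. C9-C3 rises to a double bond, which keeps the methoxy group on an alkene carbon, while C3-C4, C7-C9 and C1-C2 each drop to a single bond. The product holds a six-membered ring fused to a five-membered ring.

The step drawn here, read from left to right, is an intramolecular Diels-Alder reaction.

The forecaster reasoned that the methoxy group would raise the filled frontier orbital of the unit from C7 to C4. It reasoned that the trifluoromethyl group would lower the empty orbital of C1-C2. It expected that group to be a weak activator, so the barrier should not be lowered by much. It thought the reactant would rest in an extended form and would have to twist before reacting. It expected the short chain to add a further cost. The forecaster reasoned that trading two pi bonds for two sigma bonds should release much energy. It expected the fused rings to cost little.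

Before any barrier is quoted, note that energies are given in electronic energy at ωB97M-V/def2-TZVP//B3LYP-D3(BJ)/def2-SVP in the gas phase, unless something else is named, and a barrier is counted from the reactant at its lowest located minimum. The calculation gives a 24.0 kcal/mol barrier in electronic energy above the reactant at its lowest located minimum at ωB97M-V/def2-TZVP//B3LYP-D3(BJ)/def2-SVP in the gas phase. The blind forecast of 25.0 kcal/mol for the barrier in electronic energy above the reactant at its lowest located minimum at ωB97M-V/def2-TZVP//B3LYP-D3(BJ)/def2-SVP in the gas phase came out 1.0 kcal/mol too high, which counts as a hit.

That is one way of quoting the climb over this saddle point. Zero-point energy is the vibrational energy a molecule keeps even at absolute zero. With that term included we have a 24.5 kcal/mol barrier in electronic energy with zero-point energy above the reactant at its lowest located minimum at ωB97M-V/def2-TZVP//B3LYP-D3(BJ)/def2-SVP in the gas phase. Enthalpy comes to a 23.4 kcal/mol barrier in enthalpy above the reactant at its lowest located minimum at ωB97M-V/def2-TZVP//B3LYP-D3(BJ)/def2-SVP in the gas phase. Free energy brings a 26.3 kcal/mol barrier in free energy (harmonic, 1 atm) above the reactant at its lowest located minimum at ωB97M-V/def2-TZVP//B3LYP-D3(BJ)/def2-SVP in the gas phase. A different handling of the low modes brings a 25.8 kcal/mol barrier in free energy (low modes after Grimme, 1 atm) above the reactant at its lowest located minimum at ωB97M-V/def2-TZVP//B3LYP-D3(BJ)/def2-SVP in the gas phase. With the other standard state, the two free energies are a 26.3 kcal/mol barrier in free energy (harmonic, 1 M) above the reactant at its lowest located minimum at ωB97M-V/def2-TZVP//B3LYP-D3(BJ)/def2-SVP in the gas phase and a 25.8 kcal/mol barrier in free energy (low modes after Grimme, 1 M) above the reactant at its lowest located minimum at ωB97M-V/def2-TZVP//B3LYP-D3(BJ)/def2-SVP in the gas phase.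

Now keep the structures and change the method. With the saddle point and the minima on both sides kept as optimised at B3LYP-D3(BJ)/def2-SVP, the barrier in electronic energy above the reactant at its lowest located minimum in the gas phase comes to 19.8 kcal/mol at B3LYP-D3(BJ)/def2-SVP, 21.5 kcal/mol at M06-2X/6-31G(d), 24.7 kcal/mol at ωB97X-D/6-311+G(d,p) and 24.0 kcal/mol at ωB97M-V/def2-TZVP. Counted against the method that made the geometries, in electronic energy in the gas phase, the change from B3LYP-D3(BJ)/def2-SVP to M06-2X/6-31G(d)//B3LYP-D3(BJ)/def2-SVP raises the barrier, counted from the reactant at its lowest located minimum, by 1.7 kcal/mol. Likewise, in electronic energy in the gas phase, the change from B3LYP-D3(BJ)/def2-SVP to ωB97X-D/6-311+G(d,p)//B3LYP-D3(BJ)/def2-SVP raises the barrier, counted from the reactant at its lowest located minimum, by 4.9 kcal/mol.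

Solvent comes last. Going from the gas phase to a conductor-like polarizable continuum model of acetonitrile at B3LYP-D3(BJ)/def2-SVP, in electronic energy, moves the barrier, counted from the reactant at its lowest located minimum, by 0.1 kcal/mol, which counts as about the same, and going from the gas phase to the SMD (solvation model based on density) continuum model of acetonitrile at B3LYP-D3(BJ)/def2-SVP, in electronic energy, moves the barrier, counted from the reactant at its lowest located minimum, by 0.0 kcal/mol, which counts as about the same. Next, going from the gas phase to a conductor-like polarizable continuum model of toluene at B3LYP-D3(BJ)/def2-SVP, in electronic energy, moves the barrier, counted from the reactant at its lowest located minimum, by 0.0 kcal/mol, which counts as about the same, and going from the gas phase to the SMD (solvation model based on density) continuum model of toluene at B3LYP-D3(BJ)/def2-SVP, in electronic energy, moves the barrier, counted from the reactant at its lowest located minimum, by 0.0 kcal/mol, which counts as about the same.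

That leaves where the step leads. The path ends at a -44.6 kcal/mol reaction energy in electronic energy between the minima at the two ends of the path at ωB97M-V/def2-TZVP//B3LYP-D3(BJ)/def2-SVP in the gas phase. The geometry's own method has a -40.4 kcal/mol reaction energy in electronic energy between the minima at the two ends of the path at B3LYP-D3(BJ)/def2-SVP in the gas phase. The two molecules taken apart show a -44.6 kcal/mol reaction energy in electronic energy between the separate, relaxed molecules of the two sides at ωB97M-V/def2-TZVP//B3LYP-D3(BJ)/def2-SVP in the gas phase. The blind forecast of -38.0 kcal/mol for the reaction energy in electronic energy between the separate, relaxed molecules of the two sides at ωB97M-V/def2-TZVP//B3LYP-D3(BJ)/def2-SVP in the gas phase came out 6.6 kcal/mol too high.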